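`C/[CH:2]=[CH:3]/[CH+]/[CH:5]=[CH:7]/c1ccccc1`

Read off the drawing, the open chain carries a methyl group on C2 and a phenyl group on C7, the two outer carbons of its two double bonds: `C/[CH:2]=[CH:3]/[CH+]/[CH:5]=[CH:7]/c1ccccc1>>C[C@@H:2]1[CH+:3]C=[CH:5][C@H:7]1c1ccccc1`. C3, C5 and the carbon between them each carry one hydrogen and no other group. The formal positive charge stands on that middle carbon on the left and on C3 on the right. As drawn, from left to right, this step is a 4 pi electrocyclic ring closure of a pentadienyl cation. The new bond C2-C7 forms, C2-C3 drops to a single bond, C5-C7 drops to a single bond and the bond between the middle carbon and C5 rises to a double bond. The product contains a five-membered ring, with the methyl group and the phenyl group on neighbouring ring carbons.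

How high is the barrier of this closure? From which point on the energy surface is it counted, and what happens to the number when that point moves? How far do other levels of theory, applied to the same geometries, shift it? And where does the ring stand against the open chain once the step is over?

What follows is electronic energy at ωB97M-V/def2-TZVP on geometries from B3LYP-D3(BJ)/def2-SVP in the gas phase wherever nothing else is named, with each barrier counted from the reactant at its lowest located minimum. The closure of the C2-C7 bond carries a barrier in electronic energy above the reactant at its lowest located minimum at ωB97M-V/def2-TZVP//B3LYP-D3(BJ)/def2-SVP in the gas phase that comes to 16.3 kcal/mol. The path of the step has an end of its own on the reactant side, and that minimum offers a second zero. Taken from there, the same saddle point carries a barrier in electronic energy above the minimum at the reactant end of the path at ωB97M-V/def2-TZVP//B3LYP-D3(BJ)/def2-SVP in the gas phase that comes to 8.8 kcal/mol.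

The next question concerns the level, with the geometries held fixed. With the saddle point and the minima on both sides kept as optimised at B3LYP-D3(BJ)/def2-SVP, the barrier in electronic energy above the reactant at its lowest located minimum in the gas phase comes to 22.8 kcal/mol at B3LYP-D3(BJ)/def2-SVP, 17.4 kcal/mol at M06-2X/6-311+G(d,p), 18.8 kcal/mol at M06-2X/def2-TZVP, 17.2 kcal/mol at ωB97X-D/6-311+G(d,p) and 16.3 kcal/mol at ωB97M-V/def2-TZVP. Each shift can be stated against the level on which the geometries were optimised. Going from B3LYP-D3(BJ)/def2-SVP to M06-2X/6-311+G(d,p)//B3LYP-D3(BJ)/def2-SVP, in electronic energy in the gas phase, lowers the barrier, counted from the reactant at its lowest located minimum, by 5.4 kcal/mol. Going from B3LYP-D3(BJ)/def2-SVP to M06-2X/def2-TZVP//B3LYP-D3(BJ)/def2-SVP, in electronic energy in the gas phase, lowers the barrier, counted from the reactant at its lowest located minimum, by 4.0 kcal/mol. Finally, going from B3LYP-D3(BJ)/def2-SVP to ωB97X-D/6-311+G(d,p)//B3LYP-D3(BJ)/def2-SVP, in electronic energy in the gas phase, lowers the barrier, counted from the reactant at its lowest located minimum, by 5.6 kcal/mol.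

Where the step leads is the remaining question. The ring closure shows a reaction energy in electronic energy between the minima at the two ends of the path at B3LYP-D3(BJ)/def2-SVP in the gas phase that comes to 6.5 kcal/mol. The same two minima give a reaction energy in electronic energy between the minima at the two ends of the path at ωB97M-V/def2-TZVP//B3LYP-D3(BJ)/def2-SVP in the gas phase that comes to -2.4 kcal/mol. A path's ends need not be the lowest conformers: between the lowest located minima of the two sides, ωB97M-V/def2-TZVP gives an electronic reaction energy of +5.0 kcal/mol, so the reaction as a whole is uphill.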